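Which bonds change in the step `CC(=O)/[CH:9]=[N+:1](\C)[CH2-:8].NC(=O)[CH:5]=[CH2:6]>>CC(=O)[C@@H:9]1[N:1](C)[CH2:8][CH2:6][C@H:5]1C(N)=O`, and how far does its barrier depend on the kind of calculation behind it?

An acetyl group sits directly on C9 of `CC(=O)/[CH:9]=[N+:1](\C)[CH2-:8]`, and a primary amide group sits directly on C5 of `NC(=O)[CH:5]=[CH2:6]`. C9 also bears one hydrogen and is joined by a double bond to N1, which carries a methyl group and the formal positive charge. C8, the other carbon on N1, is a methylene carbon with the formal negative charge and has no substituent beyond its two hydrogens. In the second molecule, C5 bears one hydrogen and is joined by a double bond to C6, a methylene end.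

As drawn, from left to right, this step is a 1,3-dipolar cycloaddition of an azomethine ylide to an alkene.

The reacting ends of the ylide are C9 and C8, with N1 between them; the reacting atoms of the alkene are C5 and C6. Two bonds form. C9-C5 is a new bond between the carbon that bears the acetyl group and the carbon that bears the amide group. C8-C6 is a new bond between the two methylene carbons. C5-C6 drops to a single bond.

The product `CC(=O)[C@H:9]1[C@H:5](C(N)=O)[CH2:6][CH2:8][N:1]1C` holds one new ring of five atoms, which runs N1, C9, C5, C6, C8. N1 now bears three single bonds and no formal charge. C9 and C5 are stereocentres, each drawn with a defined configuration, and they keep the acetyl group and the amide group on neighbouring ring atoms. The transition state of this step has the exo shape.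

Gas phase, electronic energies, barriers from the complex of the two partners; the geometries come from B3LYP-D3(BJ)/def2-SVP. The two molecules first bind to a complex that lies 2.7 kcal/mol below them at B3LYP/def2-SVP; from the separated molecules the saddle point stands at 0.5 kcal/mol: the barriers here count from the complex, where the climb starts. Keep basis-set superposition in mind: with a double-zeta basis, partners that sit close use each other's basis functions, so the complex and the saddle point both come out a few kcal/mol too low relative to the separated molecules. 3.2 kcal/mol at B3LYP/def2-SVP, 1.8 kcal/mol at B3LYP-D3(BJ)/def2-SVP: this step's barrier moves by -1.4 kcal/mol between the two. In its class, 308 steps computed alike, the same change comes to -2.1 kcal/mol in the median and to between -3.2 kcal/mol and -1.3 kcal/mol in eight of ten: this step lies inside that span. Add the class's median to a barrier at B3LYP/def2-SVP: in eight of ten or more of these steps the sum lay within 1.1 kcal/mol of the barrier at B3LYP-D3(BJ)/def2-SVP; on a next step of the class allow for as much. For this step the sum is 1.1 kcal/mol and the barrier at B3LYP-D3(BJ)/def2-SVP 1.8 kcal/mol: 0.7 kcal/mol apart, within the allowance; with nothing added the two barriers lie 1.4 kcal/mol apart; this step is itself among the 308 steps counted.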